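`[CH:4]#[N+:9][S-:7].C[C:3](C)=[CH:2]CC#N>>C[C:3]1(C)[CH:4]=[N:9][S:7][C@@H:2]1CC#N`

`[CH:4]#[N+:9][S-:7].C[C:3](C)=[CH:2]c1ccccc1>>C[C:3]1(C)[CH:4]=[N:9][S:7][C@@H:2]1c1ccccc1`

Read from left to right, both reactions drawn here are of one class: each is a 1,3-dipolar cycloaddition of a nitrile sulfide to an alkene.

One group on one carbon separates the cyanomethyl member from the phenyl member: C2 of the alkene carries a cyanomethyl group in the cyanomethyl member and a phenyl ring in the phenyl member. That group sits directly on C2, a reacting atom. In the cyanomethyl member a methylene links the cyano group to C2; in the phenyl member a ring carbon is bonded straight to C2.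

The nitrile sulfide is the same small molecule in both reactions: C4 bears one hydrogen and is triple-bonded to N9, which carries S7, with a formal positive charge on N9 and a formal negative charge on S7. In each alkene, C3 and C2 share the double bond; C3 bears two methyl groups, and C2 bears one hydrogen and the group that varies.

Two bonds form in each reaction: C4-C3 and S7-C2. C3-C2 drops to a single bond. C4-N9 is drawn triple on the left and double on the right. No atom leaves: everything in both partners ends up in the product.

Each product is a five-membered ring of three carbons, one nitrogen and one sulfur. C3 keeps its two methyl groups, and C2 becomes a stereocentre.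

Electronic energy and the gas phase hold for every barrier here; the zero of both barriers is the separated molecules; which barrier is the lower is said only for gaps over 1.0 kcal/mol; the geometries come from B3LYP-D3(BJ)/def2-SVP for both levels. At B3LYP-D3(BJ)/def2-SVP the barrier is 5.8 kcal/mol for the cyanomethyl member and 6.1 kcal/mol for the phenyl member; with 0.3 kcal/mol between the two, the barriers are too close to call. The cyanomethyl member's barrier stands at 10.6 kcal/mol and the phenyl member's at 12.0 kcal/mol at ωB97M-V/def2-TZVP: the two lie 1.4 kcal/mol apart, and the cyanomethyl member has the lower barrier. With the change of level the cyanomethyl member's barrier moves by +4.8 kcal/mol and the phenyl member's by +5.9 kcal/mol: the gap (the phenyl member's barrier less the cyanomethyl member's) goes from +0.3 kcal/mol to +1.4 kcal/mol and so moves by 1.1 kcal/mol. With 522 pairs of 364 reactions of this class counted, a barrier's move has a median size of 5.1 kcal/mol, a gap's move one of 0.4 kcal/mol, and eight of ten gaps move by no more than 0.8 kcal/mol; the order that is called at B3LYP-D3(BJ)/def2-SVP, in 284 pairs, stands at ωB97M-V/def2-TZVP in 243, is turned round in none and is too close to call in 41; this pair is one of those counted. For a further pair of this class, the gap at B3LYP-D3(BJ)/def2-SVP stands for the gap at ωB97M-V/def2-TZVP, give or take 0.8 kcal/mol in eight cases of ten; a single barrier is another matter: its median move, 5.1 kcal/mol, is at least twice the gap's, 0.4 kcal/mol; these numbers leave aside how near either level comes to the truth. Here the gap moves by 1.1 kcal/mol and so lies beyond the 0.8 kcal/mol that eight of ten keep; at B3LYP-D3(BJ)/def2-SVP the two are too close to call; at ωB97M-V/def2-TZVP the cyanomethyl member has the lower barrier.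

How often such an estimate holds was counted on some computed cases of the class; for further cases it may hold less often.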